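At the reactant end of the path, before any bond has started to change, the whole step is written `CC(C)(C)[C@@H]1C[C@:6]2(C)[N:8]=[CH:2][C@H:4]1[N:7]=[N:3]2>>CC(C)(C)[C@@H]1C[C:6](C)=[N:8][CH:2]=[CH:4]1.[N:7]#[N:3]`. As drawn, from left to right, this step is a retro-Diels-Alder loss of dinitrogen from the bicyclic adduct of an azine and an alkene.

The reactant, `CC(C)(C)[C@@H]1C[C@:6]2(C)[N:8]=[CH:2][C@H:4]1[N:7]=[N:3]2`, has two bridgehead carbons, C6 and C4, and three bridges of two atoms each run between them. One bridge is the nitrogen pair N3 and N7, joined by a double bond, with N3 attached to C6 and N7 attached to C4. A second bridge is N8 and C2, also joined by a double bond, with N8 attached to C6 and C2 attached to C4. The third bridge is all carbon: a methylene group on the side of C6, and on the side of C4 a ring carbon that carries a tert-butyl group and one hydrogen. Any two of the bridges, taken with the bridgeheads, close a six-membered ring, so the bicycle holds three such rings.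

The atoms that take part carry few groups as drawn. C6 bears a methyl group and has no hydrogen of its own. C4 bears one hydrogen, and its neighbour in the carbon bridge is the carbon with the tert-butyl group. C2 bears one hydrogen. N3, N7 and N8 bear no substituent at all.

Two bonds break in this step: C6-N3 and N7-C4. These are the two links that tie the nitrogen pair to the bridgeheads. Once they are gone, N3 and N7 leave as dinitrogen, `[N:7]#[N:3]`. N3-N7 rises to a triple bond. The five ring carbons and N8 stay in their ring, and the bonds of that ring shift. C6-N8 rises to a double bond, C2-N8 drops to a single bond, and C4-C2 rises to a double bond.

The product that remains is `CC(C)(C)[C@@H]1C[C:6](C)=[N:8][CH:2]=[CH:4]1`, a six-membered ring of C6, N8, C2, C4, the tert-butyl carbon and the methylene group. The methyl group stays on C6, and the carbon with the tert-butyl group remains a stereocentre as drawn.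

How far a bond has come means the share that it has made of its change in Wiberg bond order between the path's two ends; energies are electronic, at B3LYP-D3(BJ)/def2-SVP, in the gas phase, counted from the minimum at the reactant end of the path. 6.8 kcal/mol up to the saddle point, -34.1 kcal/mol from end to end of the path. The saddle point in numbers: C6-N3 1.80 Å (bond order 0.57) and N7-C4 1.84 Å (bond order 0.57). At the saddle point the two breaking bonds have come 38% of their way on the mean; its class, 376 steps computed alike, has a median of 39%, with eight of ten from 36% to 42%: this step lies inside that span. Cut in two at their median reaction energy, -35.3 kcal/mol, these steps stand so: the more downhill half has its saddle points at a median of 38%, the other half at 39%: within a point of each other: in this class the two halves do not part; this step is of the less downhill half. Its class beside two others computed alike, in the order of their median reaction energies; each gives that median and the median of how far the bonds have come at the saddle points: this step's own class, 376 steps: -35.3 kcal/mol, 39%; 97 steps of the kind a [2,3]-sigmatropic rearrangement of an allylic sulfoxide or selenoxide (the Mislow-Evans type): -10.3 kcal/mol, 45%; 79 steps of the kind a 1,3-dipolar cycloaddition of nitrous oxide to an alkene: +0.9 kcal/mol, 42%. A next step of this step's class has 3 points to allow for around the class's median: eight of ten or more of its steps keep within that. At the more reliable ωB97M-V/def2-TZVP the median reaction energy for the [2,3]-sigmatropic rearrangement of an allylic sulfoxide or selenoxide would be about -1 kcal/mol in place of -10.3 kcal/mol. At ωB97M-V/def2-TZVP the median reaction energy for the 1,3-dipolar cycloaddition of nitrous oxide to an alkene would be about -5 kcal/mol in place of +0.9 kcal/mol, so over half of the steps counted for it are downhill, not uphill. In solution an allylic sulfoxide is as a rule more stable than its sulfenate, so that rearrangement usually runs slightly uphill.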